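The bonds that change can be read off `Cl[C:3]([CH+]/C=[CH:9]/[c:5]1ccccc1)=[CH2:4]>>Cl[C+:3]1C=C[C@@H:9]([c:5]2ccccc2)[CH2:4]1`: C4-C9 forms, C4-C3 drops to a single bond, as does the chain double bond at C9, the bond between the two unlabelled chain carbons rises to a double bond, and no bond breaks.

The step drawn here, read from left to right, is a 4 pi electrocyclic ring closure of a pentadienyl cation.

Which groups stand at the reacting atoms? Five carbons make up the open chain from C4 to C9. C4 is a methylene end, joined by its double bond to C3, and C3 bears the chlorine. C3 also stands next to the chain carbon that carries the formal positive charge on the left. At the other end, C9 bears one hydrogen and the phenyl ring, attached through C9-C5, a bond drawn single on both sides. The product `Cl[C+]1C=C[C@@H](c2ccccc2)C1` holds a five-membered ring, and its formal positive charge stands on the carbon bearing the chlorine.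

That drawing leaves several questions open. How close are the two ends at the saddle point, and how much of the new bond exists there? Does the phenyl ring take any part? Does charge move onto either end?

The charges are IAO charges and the bond orders are of Wiberg's kind, in the IAO basis, at B3LYP-D3(BJ)/def2-SVP.

Start with the distance between the two ends. Along the closure the calculation has C4-C9 at 2.16 Å at the transition state, and then C4-C9 at 1.55 Å at the product end of the path.

How much bonding does that distance carry? The optimised saddle point shows C4-C9 with a bond order of 0.40 at the transition state, and C4-C9 stands at 38% of its change in bond order. The transition state is early, and along the path the bonds change in one stage.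

What has happened meanwhile to the old double bond and to the link to the phenyl ring? The same structure has C4-C3 with a bond order of 1.41 at the transition state and C9-C5 with a bond order of 1.19.

Now the charges at the two ends. The methylene end carries -0.22 e on C4 at the reactant end of the path, then -0.23 e on C4 at the transition state. The carbon bearing the phenyl ring carries 0.02 e on C9 at the reactant end of the path, then -0.02 e on C9 at the transition state.

How high is the climb to this point? Unless something else is named, an energy here is an electronic energy at PBE0-D3(BJ)/def2-TZVP on geometries from B3LYP-D3(BJ)/def2-SVP in the gas phase, and a barrier is counted from the reactant at its lowest located minimum. On the geometries optimised at B3LYP-D3(BJ)/def2-SVP, the saddle point's and those of the minima on both sides, the barrier in electronic energy above the reactant at its lowest located minimum in the gas phase comes to 17.7 kcal/mol at B3LYP-D3(BJ)/def2-SVP, 17.6 kcal/mol at B3LYP-D3(BJ)/def2-TZVP, 13.5 kcal/mol at ωB97M-V/def2-TZVP, 15.0 kcal/mol at ωB97X-D/def2-TZVP and 14.0 kcal/mol at PBE0-D3(BJ)/def2-TZVP.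

Does a surrounding medium touch that height? Going from the gas phase to the SMD (solvation model based on density) continuum model of toluene at B3LYP-D3(BJ)/def2-SVP, in electronic energy, lowers the barrier, counted from the reactant at its lowest located minimum, by 1.2 kcal/mol. Going from the gas phase to the SMD (solvation model based on density) continuum model of acetonitrile at B3LYP-D3(BJ)/def2-SVP, in electronic energy, lowers the barrier, counted from the reactant at its lowest located minimum, by 2.3 kcal/mol.

Where does the step end? The ring closure finishes with a reaction energy of -7.0 kcal/mol in electronic energy between the separate, relaxed molecules of the two sides at PBE0-D3(BJ)/def2-TZVP//B3LYP-D3(BJ)/def2-SVP in the gas phase.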